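Student: What has to change in `c1(Oc2c3[nH]c(=O)[nH]c3ccc2)c(cc(Cl)c([c:4]1)N(C[CH:6]=[CH2:7])C(=O)c1cc(ccc1)OC(F)(F)F)Cl>>[CH:6]1[CH2:7][c:4]2c(c(cc(Cl)c2N(C1)C(c1cc(ccc1)OC(F)(F)F)=O)Cl)Oc1cccc2[nH]c(=O)[nH]c12`, and how do I think it through from the drawing?

Tutor: Begin with the bonds. One bond forms, C7-C4, and no bond breaks as drawn. C7-C6 falls to a single bond. Now read the neighbours. C4 is the ring carbon that carries the unpaired electron and no hydrogen. On one side of it stands the ring carbon bearing the nitrogen, and on the other the ring carbon bearing the ether oxygen. The nitrogen carries the allyl group and a carbonyl group, whose aryl ring holds the trifluoromethoxy group. Counting round the product, the new ring has six members. The drawing shows a six-membered ring closure by an aryl radical onto an allyl group. In the product, C6 carries the unpaired electron and C7 is a methylene group bonded to C4.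

Two questions stand open at the saddle point. How far apart are C7 and C4 there? And how long is C7-C6 there, set beside the reactant? The double bond of the allyl group shows a C7-C6 distance of 1.33 Å at the path's start. The forming bond and the double bond appear with C7-C4 of length 2.37 Å in the transition state and a C7-C6 distance of 1.35 Å in the transition structure. Drawn as single bonds, the two come out with C7-C4 measuring 1.51 Å at the path's product end and a C7-C6 distance of 1.49 Å at the product end.

How high is the climb? On energies, numbers mean gas-phase free energy (low modes treated after Grimme, 298 K, 1 atm), measured from the minimum at the start of the path. Behind geometries and energies stands OrbMol v2 (a neural network potential). The step has a 2.9 kcal/mol barrier. And how does the product stand against the reactant? The step carries a reaction energy of -40.0 kcal/mol, from the first minimum to the last. The path started from one starting conformer. The potential stands in for ωB97M-V in def2-TZVPD.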